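What has to be known about this reaction, `O=C1CC[N+:8](=[CH2:3])[N-:5]1.C[C:1]#[C:7]C(F)F>>C[C:1]1=[C:7](C(F)F)[N:5]2C(=O)CC[N:8]2[CH2:3]1`?

The forecaster's first thought was that the carbonyl group beside the anionic N5 would spread its negative charge and temper its nucleophilic power. A tempered nitrogen should raise the barrier. The forecaster thought that the alkyne would also be stiffer and less polarizable than an alkene, and that the methyl group on C1 would exact a penalty near the forming C3-C1 bond. It reasoned that the loss of entropy would add its share to the climb.

What about the lengths of the two new bonds? The forecaster argued that the open methylene end C3 would allow better overlap with C1, whereas the difluoromethyl group should shield C7 from N5.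

And where on the path should the transition state stand? The forecaster reasoned that a strongly exergonic step should put it before the midpoint of bond formation, but it judged that closing the ring would demand appreciable approach. It concluded that the transition state would be central.

Now to what the structures and the calculation can settle. As drawn, from left to right, this step is a 1,3-dipolar cycloaddition of an azomethine imine to an alkyne. Partner A is `[CH2:3]=[N+:8]1CCC(=O)[N-:5]1`, which bears C3, N5 and N8, and partner B is `C[C:1]#[C:7]C(F)F`, which bears C1 and C7. Which atoms have to meet, as drawn? Two bonds form, C3-C1 and N5-C7. C1 bears the methyl group and C7 the difluoromethyl group. In the drawn product C1, C7, N5, N8 and C3 make up a new ring, with a single C3-N8 bond and a double C1-C7 bond.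

Which pair of frontier orbitals stands closest? The gap from the HOMO of partner B to the LUMO of partner A at B3LYP-D3(BJ)/def2-SVP, 6.1 eV, is smaller than the gap from the HOMO of partner A to the LUMO of partner B at B3LYP-D3(BJ)/def2-SVP, 6.5 eV.

How high is the climb from the complex? Unless the sentence names something else, read every energy as free energy (harmonic, 1 M) at M06-2X/def2-TZVP on geometries from B3LYP-D3(BJ)/def2-SVP in the gas phase and every barrier as measured from the complex of the two partners. The calculation gives a 21.2 kcal/mol barrier above the complex of the two partners, in free energy (harmonic, 1 M) at M06-2X/def2-TZVP//B3LYP-D3(BJ)/def2-SVP in the gas phase. The blind forecast of 24.0 kcal/mol for the barrier in free energy (harmonic, 1 M) above the complex of the two partners at M06-2X/def2-TZVP//B3LYP-D3(BJ)/def2-SVP in the gas phase came out 2.8 kcal/mol too high. For the overall step, the path ends with a reaction energy of -40.2 kcal/mol between the minima at the two ends of the path, in free energy (harmonic, 1 M) at M06-2X/def2-TZVP//B3LYP-D3(BJ)/def2-SVP in the gas phase.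

Is the structure at the top a true saddle point? The optimised structure has a single imaginary frequency of 362i cm-1. Along the path the bonds change in one stage.

What are the distances at that saddle point? The carbon-carbon contact comes out as C3-C1 at 2.17 Å at the transition state. The forecast of 2.25 Å for C3-C1 came out 0.08 Å too long, which counts as a hit. The nitrogen-carbon contact comes out as N5-C7 at 2.29 Å. The forecast of 2.40 Å for N5-C7 came out 0.11 Å too long, which counts as a hit. The finished bonds have C3-C1 at 1.52 Å at the product end of the path and N5-C7 at 1.40 Å.

Which motion carries the molecule over the top? Of the stretching of the two forming bonds in the imaginary mode, C3-C1 makes up 76%.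

Distances alone leave one question open, and it needs the bonds themselves. For these, the charges are IAO charges and the bond orders are of Wiberg's kind, in the IAO basis, at B3LYP-D3(BJ)/def2-SVP. The two new bonds stand at a C3-C1 bond order of 0.34 at the transition state and an N5-C7 bond order of 0.25. Of the bonds drawn as multiple in the partners, the saddle point has a C3-N8 bond order of 1.39 and a C1-C7 bond order of 2.43. Measured against the whole path, C3-C1 has made 34% of its change in bond order, and N5-C7 has made 23% of its change in bond order. The two forming bonds have made 28% of their change in bond order on average. The blind forecast that the transition state would be central does not hold: the transition state is early.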